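Look at the groups on the reacting atoms in `CN(C)Cc1c([O-])ccc2c1c(C(=O)OC(C)(C)C)c(C[S@+:3](c1c(Cl)cccc1Cl)[O-:4])n2C.[Br:6][CH2:8]C=C>>C=C[CH2:8][O:4][S@+:3](Cc1c(C(=O)OC(C)(C)C)c2c(CN(C)C)c([O-])ccc2n1C)c1c(Cl)cccc1Cl.[Br-:6]`. S3 carries a formal positive charge and O4 a formal negative one. S3 also bears a benzene ring with a chlorine on each side of the point of attachment, and a methylene group that ties it to the fused ring system. That ring system holds a second negatively charged oxygen, a dimethylaminomethyl group and a tert-butyl ester group. In the allyl bromide, C8 is a methylene carbon with Br6 on one side and a vinyl group on the other. Between the two sides of the equation, O4-C8 forms and C8-Br6 breaks, and bromide leaves as an anion.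

In kind, the step is a substitution of halide by an anion.

How high is the barrier of this step? And what number do we mean by that, when one saddle point can be quoted in several ways?

For a plain reference, values are gas-phase electronic energy, measured from the isolated molecules, except where stated. Both energies and geometries come from OrbMol v2, a neural network potential. On that footing, this step has a 20.0 kcal/mol barrier above the isolated molecules, in electronic energy. One starting conformer underlies the barrier.

What happens when we turn to the kind of energy a chemist thinks in? The treatment of low modes after Grimme gives each vibration an entropy between that of a harmonic oscillator and that of a free rotor, nearer the rotor the softer the vibration, while zero-point energy and enthalpy stay harmonic. Free energy (1 atm, 298 K, low modes after Grimme) in place of electronic energy lifts the barrier measured from the isolated molecules by 13.2 kcal/mol. This step then has a 33.2 kcal/mol barrier above the separated molecules, in free energy.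

Where does the count begin? The substrate and the allyl bromide can be taken as two molecules apart, or as the pair they make in contact. Counting from the two partners' complex instead of the separate molecules puts 9.3 kcal/mol on the electronic barrier. The same saddle point carries a 29.3 kcal/mol barrier above the two partners' complex, in electronic energy. Beside it stands a 29.1 kcal/mol barrier above the two partners' complex, in free energy. The potential was trained to match ωB97M-V with def2-TZVPD.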